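`C[C:9]([CH:5]=[CH2:4])=[CH2:2].C1CC1[CH:8]=[O:7]>>C[C:9]1=[CH:5][CH2:4][O:7][C@H:8](C2CC2)[CH2:2]1`

`O=C[C:9]([CH:5]=[CH2:4])=[CH2:2].C1CC1[CH:8]=[O:7]>>O=C[C:9]1=[CH:5][CH2:4][O:7][C@H:8](C2CC2)[CH2:2]1`

Each of the two reactions drawn here, read from left to right, is a hetero-Diels-Alder reaction of a diene with a heterodienophile.

The single change between the two structures is the group on C9: a methyl group in the methyl member, a formyl group in the formyl member. In each member, C9 belongs to a four-carbon diene whose chain runs C2, C9, C5, C4, with double bonds at C2-C9 and C5-C4, so that C2 and C4 are its two ends. Both members share one partner, cyclopropanecarbaldehyde, in which C8 carries a cyclopropyl group and a hydrogen and is double-bonded to O7. Two bonds form, C2-C8 and C4-O7, and no bond breaks outright. C2-C9, C5-C4 and C8-O7 each drop to a single bond, and C9-C5 rises to a double bond. The changed group therefore stands on an inner carbon of the diene: C9 gains no new bond, while its neighbour C2 is one end of the new C2-C8 bond. Each product is a six-membered ring of C9, C5, C4, O7, C8 and C2, with one ring oxygen and its ring double bond at C9-C5. The cyclopropyl group stands on C8, and the methyl group or the formyl group stays on C9.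

The zero of both barriers is the separated molecules; the barriers are told in electronic energy, in the gas phase; a gap is called only where it is larger than 1.0 kcal/mol; the geometries come from B3LYP-D3(BJ)/def2-SVP for both levels.

The methyl member comes to a barrier of 23.2 kcal/mol at B3LYP-D3(BJ)/def2-SVP, the formyl member to one of 21.9 kcal/mol, a gap of 1.3 kcal/mol with the formyl member as the lower.

At ωB97M-V/def2-TZVP, the methyl member has a barrier of 27.9 kcal/mol and the formyl member one of 27.0 kcal/mol; the gap, 0.9 kcal/mol, is too close to call.

Between B3LYP-D3(BJ)/def2-SVP and ωB97M-V/def2-TZVP the two barriers move by +4.7 kcal/mol (the methyl member) and +5.1 kcal/mol (the formyl member): the gap (the formyl member's barrier less the methyl member's) goes from -1.3 kcal/mol to -0.9 kcal/mol and so moves by 0.4 kcal/mol.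

With 509 pairs of 516 reactions of this class counted, barriers move by 5.1 kcal/mol in the median, gaps by 0.5 kcal/mol, each taken without its sign; in eight of ten pairs the gap moves by 0.9 kcal/mol at most; counted over the 357 pairs whose gap is called at B3LYP-D3(BJ)/def2-SVP: the same order at ωB97M-V/def2-TZVP in 331, the other order in 1, too close to call in 25; this pair is among those counted.

If a further pair of this class is in question, the gap at ωB97M-V/def2-TZVP is estimated as the gap at B3LYP-D3(BJ)/def2-SVP, plus or minus 0.9 kcal/mol in eight cases of ten; against a gap's 0.5 kcal/mol, a barrier's own median move is 5.1 kcal/mol: twice as much or more; the 0.9 kcal/mol comes from the spread of the gaps' moves and holds nothing of the error of either level.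

This pair's gap moves by 0.4 kcal/mol, within the 0.9 kcal/mol that eight of ten keep; and the order that is called at B3LYP-D3(BJ)/def2-SVP cannot be called at ωB97M-V/def2-TZVP.

How often such an estimate holds was counted on some computed cases of the class; for further cases it may hold less often.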